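`[O:6]=[CH:7][O:4][CH2:3][C:1]#[CH:5]`

The reactant has a formate group at one end and a terminal alkyne at the other, joined through the methylene carbon C3. The ester oxygen O4 sits on C3, and C3 sits on the internal alkyne carbon C1. The terminal alkyne carbon C5 carries the one alkyne hydrogen, while C7 carries the carbonyl oxygen O6, the ester oxygen O4 and a hydrogen of its own. The step as drawn is `[O:6]=[CH:7][O:4][CH2:3][C:1]#[CH:5]>>[O:6]([C:1]1=[CH:5][CH2:3]1)[CH:7]=[O:4]`.

Reading across the arrow, two bonds form and one breaks: C3-C5 and O6-C1 are new, and O4-C3 is lost. C1, C3 and C5 then make up a three-membered ring, and the formate group hangs on C1 through O6. C1-C5, drawn triple on the left, is drawn double on the right. Inside the formate group, C7-O4 rises to a double bond and O6-C7 drops to a single bond. The carbonyl oxygen of the reactant is therefore the oxygen that holds the ring in the product.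

From the structures alone, one would ask which of these changes should lead. The forecaster reasoned that O4 would be a reasonable leaving group and that O6 would be a reasonable nucleophile. It reasoned that O6 could approach C1 as O4 loosened from C3. The forecaster argued that closing C3 onto C5 would have no such help, and that this closure would have to bend the linear alkyne severely. It concluded that the closure could come only once C3 had lost its bond to oxygen. One would thus expect O4-C3 to change first and C3-C5 to form only past the transition state. The forecaster inferred that the path would run in two stages through a single saddle. The forecaster judged that the transition state would be late and would resemble a migrated but not yet cyclized arrangement. The forecaster reasoned that the barrier would come from a strong carbon-oxygen bond breaking with little compensation until the ring formed, and it put a figure on that barrier.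

The calculation now takes over from the structures. Unless something else is named, an energy here is an electronic energy at B3LYP-D3(BJ)/def2-SVP in the gas phase, and a barrier is counted from the minimum at the reactant end of the path. By bond order is meant the Wiberg bond order in the IAO basis, by charge the IAO charge.

Three bonds are worth watching along the path: C3-C5, O6-C1 and O4-C3. Each is followed by its length and its bond order, and the energy is read at the same place. 3% into the stretch of the path in which the bonds change, the electronic energy at B3LYP-D3(BJ)/def2-SVP in the gas phase stands at 25.1 kcal/mol above the minimum at the reactant end of the path; C3-C5 is 2.57 Å long (bond order 0.03), O6-C1 is 2.07 Å long (0.11), O4-C3 is 1.57 Å long (0.84).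

The same three bonds are the ones to read again around the top of the climb. 51% into that stretch the energy stands at 65.5 kcal/mol; C3-C5 is 2.27 Å long (bond order 0.37), O6-C1 is 1.64 Å long (0.56), O4-C3 is 2.02 Å long (0.34). At 51% of that stretch the path is not yet at its end: the energy there lies 48.1 kcal/mol above the minimum at the product end of the path. The step as a whole has a reaction energy in electronic energy between the minima at the two ends of the path at B3LYP-D3(BJ)/def2-SVP in the gas phase that comes to 17.4 kcal/mol.

Where does the saddle point itself lie on this stretch? The transition state comes at 52% of the stretch of the path in which the bonds change. The blind forecast that the transition state would be late does not hold: judged by how far the bond changes have come, the transition state is central.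

How high does that saddle stand? The calculation gives a barrier in electronic energy above the minimum at the reactant end of the path at B3LYP-D3(BJ)/def2-SVP in the gas phase that comes to 65.6 kcal/mol. Beside it stands a barrier in electronic energy above the minimum at the reactant end of the path at ωB97M-V/def2-TZVP//B3LYP-D3(BJ)/def2-SVP in the gas phase that comes to 71.7 kcal/mol. On the height, the blind forecast of 65.0 kcal/mol for the barrier in electronic energy above the minimum at the reactant end of the path at B3LYP-D3(BJ)/def2-SVP in the gas phase came out 0.6 kcal/mol too low, which counts as a hit.

Do the three bonds change together or one after the other? O4-C3 is further along than C3-C5 at the transition state. Bond by bond, O4-C3 is half changed at 43% of the stretch of the path in which the bonds change, O6-C1 is half changed at 48% of that stretch, and C3-C5 is half changed at 58% of that stretch. For the sequence of these changes, the blind forecast that O4-C3 would change before C3-C5 along the path has the numbers leaning its way: they put O4-C3 ahead, though not by enough on every measure for a firm call. The forecast that the path would run in two stages does not hold: the path has a single stage.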